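Two bonds have to be made in `FC(F)[C:1]#[N+:9][S-:6].C[C:5]1=[CH:8]CCCC1=O>>C[C@:5]12C(=O)CCC[C@H:8]1[C:1](C(F)F)=[N:9][S:6]2`: C1-C8 and S6-C5. Nothing has to be broken outright. C8-C5 drops to a single bond, and C1-N9, drawn as a triple bond on the left, is drawn as a double bond on the right.

Now the two partners as drawn. The left-hand one is a short chain of three atoms with a group on one end: C1 carries the difluoromethyl group and is joined to N9, and N9 is joined to S6. N9 has the formal positive charge and S6 the formal negative one. The right-hand partner is a six-membered ring ketone. C5 carries the methyl group and stands next to the carbonyl carbon, and C8, with its one hydrogen, is the ring neighbour on the other side of C5. C1 and S6 are the two ends of the chain, and C5 and C8 are the two ends of the double bond, so a new ring closes across them. The product has a five-membered ring fused to a six-membered ring. The methyl group, the difluoromethyl group, the ketone and the nitrogen-sulfur link all stay in place as drawn.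

As drawn, from left to right, this step is a 1,3-dipolar cycloaddition of a nitrile sulfide to an alkene.

By bond order is meant the Wiberg bond order in the IAO basis, by charge the IAO charge. Unless something else is named, an energy here is an electronic energy at B3LYP-D3(BJ)/def2-SVP in the gas phase, and a barrier is counted from the complex of the two partners.

Two pairs of atoms are the ones to watch, C1 with C8 and S6 with C5. At 1% of the stretch of the path in which the bonds change the electronic energy at B3LYP-D3(BJ)/def2-SVP in the gas phase is 3.9 kcal/mol above the complex of the two partners, with C1-C8 at 2.56 Å (bond order 0.07), S6-C5 at 3.17 Å (0.04).

Where does the transition state lie? The transition state lies at 21% of the stretch of the path in which the bonds change. Judged by how far the bond changes have come, the transition state is early.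

How high is that saddle point? The calculation gives a barrier in electronic energy above the complex of the two partners at B3LYP-D3(BJ)/def2-SVP in the gas phase that comes to 6.5 kcal/mol. Right beside it stands a barrier in electronic energy above the complex of the two partners at ωB97M-V/def2-TZVP//B3LYP-D3(BJ)/def2-SVP in the gas phase that comes to 9.8 kcal/mol.

Does the path stop anywhere on the way across? The path runs in one stage.

Do the two new bonds form together or one after the other? Along the path S6-C5 lags behind C1-C8. C1-C8 reaches half of its change at 33% of the stretch of the path in which the bonds change, and S6-C5 reaches half of its change at 52% of that stretch.

Back to the same two pairs, C1 with C8 and S6 with C5, at the far side of the stretch. At 98% of the stretch of the path in which the bonds change the electronic energy at B3LYP-D3(BJ)/def2-SVP in the gas phase is 32.8 kcal/mol below the complex of the two partners, with C1-C8 at 1.53 Å (bond order 0.97), S6-C5 at 2.11 Å (0.81).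

At 98% of that stretch the path is not yet at its end: the energy there lies 6.1 kcal/mol above the minimum at the product end of the path. For the step as a whole, the calculation arrives at a reaction energy of -38.9 kcal/mol in electronic energy between the minima at the two ends of the path at B3LYP-D3(BJ)/def2-SVP in the gas phase. On the same geometries the more reliable ωB97M-V/def2-TZVP gives this step a reaction energy of -50.3 kcal/mol.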